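Student: Which bonds change when these two molecules meet, and how high is the barrier?

Tutor: The ring to look at holds five atoms, the reacting atoms at the saddle point of this reaction: `C=CC[N+:9](=[CH2:2])[O-:4].[CH2:3]=[CH2:5]>>C=CC[N:9]1[CH2:2][CH2:3][CH2:5][O:4]1`. Let us name them one by one. Three come from `C=CC[N+:9](=[CH2:2])[O-:4]`: C2, N9 and O4. Two come from `[CH2:3]=[CH2:5]`: C3 and C5.

Read the left-hand partner atom by atom. N9 carries an allyl group, a double bond to the methylene carbon C2 and a single bond to O4. As drawn, N9 bears a formal plus charge and O4 a formal minus charge. The chain C2, N9, O4 therefore has a carbon at one end, an oxygen at the other and the nitrogen in the middle. The right-hand partner is ethene, which is only the double bond C3-C5 between two methylene carbons. Each end of the chain pairs with one end of ethene: C2 with C3, and O4 with C5.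

Now look across the arrow to `C=CC[N:9]1[CH2:2][CH2:3][CH2:5][O:4]1`. In the same step C2-C3 forms and O4-C5 forms. C2-N9 drops to a single bond, and C3-C5 drops to a single bond. N9-O4 is drawn as a single bond on both sides of the arrow. Walk around the product: from N9 to C2, from C2 to C3, from C3 to C5, from C5 to O4, and from O4 back to N9, so a saturated ring has closed. The formal charges on N9 and O4 are gone in the product. C2, C3 and C5 each keep their two hydrogens, and each of these carbons has four bonds to its neighbours. The double bond of the allyl group stands in both structures as drawn.

So how high is the pass on the way to this ring? Energies are electronic, at B3LYP-D3(BJ)/def2-SVP; the barrier is counted from the complex of the two partners; each number in a solvent rests on single points at the gas-phase geometries and is set against the gas phase; 0.5 kcal/mol or less counts as about the same. The calculation places this step at a barrier of 11.7 kcal/mol in the gas phase. For acetonitrile, the conductor-like model raises the barrier by 1.3 kcal/mol; SMD raises it by 0.3 kcal/mol: the second counts as about the same as in the gas phase. For toluene, the conductor-like model raises the barrier by 0.7 kcal/mol; SMD lowers it by 0.1 kcal/mol: the second counts as about the same as in the gas phase. Acetonitrile leaves the barrier 0.6 kcal/mol above where toluene leaves it, both in the conductor-like model. Charges are IAO charges. The labelled atoms are C2, N9 and O4 of the left-hand partner and C3 and C5 of ethene: at them C2-C3 forms, O4-C5 forms, C2-N9 drops to a single bond and C3-C5 drops to a single bond. The labelled atoms bear 0.27 e less charge, whatever its sign, at the transition state than at the reactant end of the path. Take 100 steps computed alike whose labelled atoms bear over 0.10 e less charge, signs aside, at the transition state: acetonitrile in the conductor-like model lowers the barrier in 31 of them, leaves it about the same in 36 and raises it in 33; this step is among the 33 with the higher barrier; in SMD acetonitrile leaves this step's barrier about the same.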